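The step as drawn is `C[N:8]([CH2:3][CH:4]=[CH2:5])[C:9](c1ccc([N+](=O)[O-])cc1)=[CH2:7]>>C/[N:8]=[C:9](/c1ccc([N+](=O)[O-])cc1)[CH2:7][CH2:5][CH:4]=[CH2:3]`. N8 carries a methyl group and two carbon arms. One arm starts at C3, the methylene end of an allyl group, and the other at C9, a vinyl carbon that also bears a phenyl ring with a nitro group para to it. C5 and C7, the two carbons at the far ends of these arms, are bare methylene ends.

The drawing shows which bonds change: C7-C5 forms and N8-C3 breaks. C9-N8 rises to a double bond, and so does C3-C4. C7-C9 drops to a single bond, and so does C4-C5. As drawn, from left to right, this step is a Claisen-type [3,3]-sigmatropic rearrangement of an allyl vinyl or allyl aryl ether, sulfide or amine.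

The structures come from B3LYP-D3(BJ)/def2-SVP in the gas phase: the saddle point and the minima on both sides were optimised there. At the saddle point the reacting atoms form a ring of six atoms, boat in shape. Every other level here is a single point on those structures. Two questions stand open: how high is the barrier, and how far does it differ from level to level?

Start with the level of the geometry itself. The setting, unless another is named: electronic energy, B3LYP-D3(BJ)/def2-SVP, the gas phase, with a barrier measured from the reactant at its lowest located minimum. The step has to pass a barrier of 39.7 kcal/mol in electronic energy above the reactant at its lowest located minimum at B3LYP-D3(BJ)/def2-SVP in the gas phase. Between its two ends the calculation finds a -5.6 kcal/mol reaction energy in electronic energy between the reactant and the product, each at its lowest located minimum at B3LYP-D3(BJ)/def2-SVP in the gas phase.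

What does an exchange of the basis set alone give? Single points at B3LYP-D3(BJ)/6-31G(d) yield a barrier of 37.7 kcal/mol in electronic energy above the reactant at its lowest located minimum at B3LYP-D3(BJ)/6-31G(d)//B3LYP-D3(BJ)/def2-SVP in the gas phase. With B3LYP-D3(BJ)/def2-SVP as the reference, B3LYP-D3(BJ)/6-31G(d)//B3LYP-D3(BJ)/def2-SVP gives a barrier, counted from the reactant at its lowest located minimum, that is 2.0 kcal/mol lower, in electronic energy in the gas phase. For the two ends of the step, the same single points return a -7.5 kcal/mol reaction energy in electronic energy between the reactant and the product, each at its lowest located minimum at B3LYP-D3(BJ)/6-31G(d)//B3LYP-D3(BJ)/def2-SVP in the gas phase.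

Now the basis set stays and the functional is exchanged: what belongs to M06-2X/6-31G(d)? The saddle point now carries a barrier of 44.6 kcal/mol in electronic energy above the reactant at its lowest located minimum at M06-2X/6-31G(d)//B3LYP-D3(BJ)/def2-SVP in the gas phase. With B3LYP-D3(BJ)/def2-SVP as the reference, M06-2X/6-31G(d)//B3LYP-D3(BJ)/def2-SVP gives a barrier, counted from the reactant at its lowest located minimum, that is 4.9 kcal/mol higher, in electronic energy in the gas phase. The two ends of the step come out with a -6.9 kcal/mol reaction energy in electronic energy between the reactant and the product, each at its lowest located minimum at M06-2X/6-31G(d)//B3LYP-D3(BJ)/def2-SVP in the gas phase.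

The last functional comes with two basis sets of its own. What does ωB97X-D/6-311+G(d,p) give? Its single points yield a barrier of 46.1 kcal/mol in electronic energy above the reactant at its lowest located minimum at ωB97X-D/6-311+G(d,p)//B3LYP-D3(BJ)/def2-SVP in the gas phase. With B3LYP-D3(BJ)/def2-SVP as the reference, ωB97X-D/6-311+G(d,p)//B3LYP-D3(BJ)/def2-SVP gives a barrier, counted from the reactant at its lowest located minimum, that is 6.4 kcal/mol higher, in electronic energy in the gas phase. Beside that barrier stands a -7.1 kcal/mol reaction energy in electronic energy between the reactant and the product, each at its lowest located minimum at ωB97X-D/6-311+G(d,p)//B3LYP-D3(BJ)/def2-SVP in the gas phase.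

And the other basis set, at ωB97X-D/def2-TZVP? The saddle point there carries a barrier of 46.3 kcal/mol in electronic energy above the reactant at its lowest located minimum at ωB97X-D/def2-TZVP//B3LYP-D3(BJ)/def2-SVP in the gas phase. With B3LYP-D3(BJ)/def2-SVP as the reference, ωB97X-D/def2-TZVP//B3LYP-D3(BJ)/def2-SVP gives a barrier, counted from the reactant at its lowest located minimum, that is 6.6 kcal/mol higher, in electronic energy in the gas phase. The two ends of the step close the series with a -7.1 kcal/mol reaction energy in electronic energy between the reactant and the product, each at its lowest located minimum at ωB97X-D/def2-TZVP//B3LYP-D3(BJ)/def2-SVP in the gas phase.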